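`Fc1ccccc1[C:6]#[N+:3][S-:4].FC(F)(F)[C:1]#[CH:2]>>Fc1ccccc1-[c:6]1[n:3][s:4][cH:2][c:1]1C(F)(F)F`

`COC(OC)[C:6]#[N+:3][S-:4].FC(F)(F)[C:1]#[CH:2]>>COC(OC)[c:6]1[n:3][s:4][cH:2][c:1]1C(F)(F)F`

Read from left to right, both reactions drawn here are of one class: each is a 1,3-dipolar cycloaddition of a nitrile sulfide to an alkyne.

The alkyne partner is the same in the 2-fluorophenyl member and the dimethoxymethyl member: a terminal alkyne whose C1 carries a trifluoromethyl group and whose C2 carries a hydrogen. The reacting chain of the other partner is also the same in both, a nitrile sulfide with C6 triply bonded to N3 and N3 bonded to S4, drawn with a formal positive charge on N3 and a formal negative charge on S4. In both reactions two bonds form, C6-C1 and S4-C2, and no bond is drawn as breaking. C6-N3 and C1-C2 are each drawn triple in the reactants and stand as ring bonds in the product.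

One group differs, and it stands directly on C6, an atom that gains a bond. In the 2-fluorophenyl member, C6 is attached to a benzene ring with a fluorine on the ring carbon next to the point of attachment. In the dimethoxymethyl member, C6 is attached to a carbon that bears one hydrogen and two methoxy groups.

Each product is an isothiazole, a five-membered ring of three carbons, one nitrogen and one sulfur. The ring runs C6, N3, S4, C2, C1 and back to C6. The varied group on C6 and the trifluoromethyl group on C1 stand on neighbouring ring atoms, and C2 keeps its hydrogen.

All barriers here are electronic energies in the gas phase; the zero of both barriers is the separated molecules; two barriers that lie 1.0 kcal/mol or less apart count as too close to call; the energies at both levels rest on the geometries optimised at B3LYP-D3(BJ)/def2-SVP.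

At M06-2X/def2-TZVP, the 2-fluorophenyl member has a barrier of 8.5 kcal/mol and the dimethoxymethyl member one of 6.8 kcal/mol: the two lie 1.7 kcal/mol apart, and the dimethoxymethyl member has the lower barrier.

The 2-fluorophenyl member's barrier stands at 6.3 kcal/mol and the dimethoxymethyl member's at 5.4 kcal/mol at ωB97M-V/def2-TZVP, a gap of 0.9 kcal/mol: too close to call.

Going from M06-2X/def2-TZVP to ωB97M-V/def2-TZVP, the barrier of the 2-fluorophenyl member moves by -2.2 kcal/mol, that of the dimethoxymethyl member by -1.4 kcal/mol: the gap (the dimethoxymethyl member's barrier less the 2-fluorophenyl member's) goes from -1.7 kcal/mol to -0.9 kcal/mol and so moves by 0.8 kcal/mol.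

For the 363 pairs counted in this class, which 281 reactions make up, barriers move by 1.9 kcal/mol in the median, gaps by 0.1 kcal/mol, each taken without its sign; in eight of ten pairs the gap moves by 0.4 kcal/mol at most; of the 131 pairs whose gap is called at M06-2X/def2-TZVP, the order is kept at ωB97M-V/def2-TZVP by 108, turned round by none and too close to call for 23; this pair is one of those counted.

If a further pair of this class is in question, the estimate of the gap at ωB97M-V/def2-TZVP is the gap at M06-2X/def2-TZVP, to within 0.4 kcal/mol in eight cases of ten; a single barrier is another matter: its median move, 1.9 kcal/mol, is at least twice the gap's, 0.1 kcal/mol; these numbers are on the change of level alone, not on how true either level is.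

With 0.8 kcal/mol, the move of this pair's gap lies beyond the 0.4 kcal/mol that eight of ten keep; the dimethoxymethyl member has the lower barrier at M06-2X/def2-TZVP; at ωB97M-V/def2-TZVP the two are too close to call.

How often such an estimate holds was counted on some computed cases of the class; for further cases it may hold less often.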